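`c1ccc([C:4]#[N+:5][CH2-:7])cc1.c1cc([C:9]#[CH:3])ccn1`

Two bonds have to be made, C4-C3 and C7-C9, and the drawn reaction breaks none: `c1ccc([C:4]#[N+:5][CH2-:7])cc1.c1cc([C:9]#[CH:3])ccn1>>c1ccc([C:4]2=[N:5][CH2:7][C:9](c3ccncc3)=[CH:3]2)cc1`. The triple bond C3-C9 of the alkyne is drawn as a double bond in the product.

The step drawn here, read from left to right, is a 1,3-dipolar cycloaddition of a nitrile ylide to an alkyne.

What does the ylide bring to the step? Its chain of three atoms runs from C4 through N5 to C7. C4 carries a phenyl ring and is joined to N5 by a triple bond. N5 bears a formal positive charge and is joined by a single bond to C7. C7 is a methylene end with two hydrogens and a formal negative charge. The two charges cancel, so the molecule is neutral overall.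

What does the alkyne bring? It is a terminal alkyne. C3 carries one hydrogen. C9 carries a pyridine ring, attached through the ring carbon para to the ring nitrogen.

Which end of the ylide joins which end of the alkyne? As drawn, C4, the carbon with the phenyl ring, joins C3, the carbon with the hydrogen. C7, the methylene end, joins C9, the carbon with the pyridine ring.

What is new in the product? A five-membered ring of one nitrogen and four carbons closes through C4, N5, C7, C9 and C3. The triple bond between C4 and N5 now stands as a double bond in that ring, and the formal charges are gone. C7 keeps its two hydrogens, and C3 keeps its one.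

Counted from the separated molecules: electronic energies, gas phase, geometries from B3LYP-D3(BJ)/def2-SVP throughout.

At B3LYP-D3(BJ)/def2-SVP this step's barrier is 2.4 kcal/mol, at B3LYP-D3(BJ)/def2-TZVP 4.1 kcal/mol: a move by +1.7 kcal/mol.

In its class, 31 steps computed alike, the same change comes to +1.6 kcal/mol in the median and to between +1.5 kcal/mol and +2.2 kcal/mol in eight of ten: this step lies inside that span.

A next step of this class computed alike: its barrier at B3LYP-D3(BJ)/def2-SVP plus the class's median, give or take 0.6 kcal/mol, is what to expect at B3LYP-D3(BJ)/def2-TZVP: it held in eight of ten or more of these steps.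

This step's own sum, 4.0 kcal/mol, misses its barrier at B3LYP-D3(BJ)/def2-TZVP by 0.1 kcal/mol: within the allowance; without the median added the miss is 1.7 kcal/mol; this step is itself among the 31 steps counted.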